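Notes to self on the azide plus cyclopropene step, `Fc1ccc([N:4]=[N+:1]=[N-:6])cc1.C1[CH:2]=[CH:3]1>>Fc1ccc([N:4]2[N:1]=[N:6][C@@H:3]3C[C@H:2]23)cc1`.

Start with what is drawn. The azide `[N-:6]=[N+:1]=[N:4]c1ccc(F)cc1` is a chain of three nitrogens, N4, N1, N6. N4 is the inner end and carries the aryl ring, which has a fluorine on the carbon opposite to N4. N1 is the middle nitrogen and is drawn with the positive charge. N6 is the free end and is drawn with the negative charge. The other partner, `[CH:3]1=[CH:2]C1`, is a ring of three carbons: C2 and C3 share the double bond, each bears one hydrogen, and both are tied to the same methylene carbon.

In the product `Fc1ccc([N:4]2[N:1]=[N:6][C@@H:3]3C[C@@H:2]32)cc1` each end of the azide is bonded to one alkene carbon. N4-C2 forms and N6-C3 forms. C2-C3 drops to a single bond, and N4-N1 drops to a single bond too. N1 stays joined to both of its nitrogen neighbours, and the small carbon ring stays closed, so the product is bicyclic, with C2 and C3 shared by both rings. The reacting atoms N4, N1, N6, C3 and C2 make up a ring of five atoms at the transition state.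

Questions to carry along the path. Where in the stretch of bond change does the transition state lie? How long are the two forming bonds there, and how high is the energy? Do the bonds change in one go or in separate phases? What do the two forming bonds look like near the product end?

Two conventions, so I do not mix things up when I come back to this. For bond orders, by bond order is meant the Wiberg bond order in the IAO basis. For energies, what follows is electronic energy at B3LYP-D3(BJ)/def2-SVP in the gas phase wherever nothing else is named, with each barrier counted from the complex of the two partners.

On the location, the transition state lies at 33% of the stretch of the path in which the bonds change, and judged by how far the bond changes have come, the transition state is early.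

Now look at the two nitrogen-carbon distances at that place. In the calculation, 33% into the stretch of the path in which the bonds change, the electronic energy at B3LYP-D3(BJ)/def2-SVP in the gas phase stands at 13.9 kcal/mol above the complex of the two partners; N4-C2 is 2.25 Å long (bond order 0.25), N6-C3 is 2.23 Å long (0.28). As for how the two compare, at the transition state, N6-C3 and N4-C2 are about equally far along.

That makes the climb a barrier of 13.9 kcal/mol in electronic energy above the complex of the two partners at B3LYP-D3(BJ)/def2-SVP in the gas phase. A single-point energy on the same geometry yields a barrier of 18.1 kcal/mol in electronic energy above the complex of the two partners at ωB97M-V/def2-TZVP//B3LYP-D3(BJ)/def2-SVP in the gas phase.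

On the shape of the whole change, along the path the bonds change in one stage.

The thing to check next is the product end: the same two contacts and the energy there. The computed path shows that 96% into the stretch of the path in which the bonds change, the electronic energy at B3LYP-D3(BJ)/def2-SVP in the gas phase stands at 34.2 kcal/mol below the complex of the two partners; N4-C2 is 1.61 Å long (bond order 0.91), N6-C3 is 1.50 Å long (1.00).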